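Bonds first, straight off this step: `[CuH:3]<-1(<-[CH2:1]=[CH:4]1CNC(=S)N/N=C1\CCc2c1cc(OC)c(OC)c2)<-[C]1N(C)C(C)=C(C)N1C>>[Cu:3]([CH2:1][CH2:4]CNC(=S)N/N=C1\CCc2cc(OC)c(cc12)OC)<-[C]1N(C)C(C)=C(N1C)C`. As the drawing has it, C4-H3 forms, and Cu3-H3 and Cu3-C4 break.

The step is the shift of a hydride from copper to the inner carbon of a bound alkene.

A note to self on reading the picture: arrows in the drawing mark atoms through which ligands lend electrons to the metal, and arrows from neighbouring carbons stand for one side-on hold. Now the metal. Cu3 holds H3 directly, and it holds the alkene through C1 and C4 together. C1 is the terminal methylene carbon of that alkene, and C4 is the inner carbon with its own hydrogen. At the start Cu3 bears a tetramethyl imidazolylidene carbene. Everything else hangs off C4 as a side chain: a methylene group leads to a thiosemicarbazone, and the far nitrogen of that group sits on a bicyclic carbon framework, a five-membered ring fused to a benzene ring with two methoxy groups. None of that side chain touches Cu3 in the drawing.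

Then the end structure. C1 is bonded to Cu3 as an alkyl carbon, C4 carries the former H3 and the side chain, and the carbene remains on Cu3.

Questions I want answered before looking at any values. Which alkene carbon takes H3, and who settled that? The drawing fixed the direction of addition, the calculation did not find it, and the direction with Cu3 on C4 is not part of this account. Did any other group in this molecule get a turn at the copper hydride? No other reactive group of the molecule was tested. Which spin state are we on? The complex was computed as a singlet at all three points.

Where do the values come from?

The neural network potential OrbMol v2 provided both geometries and energies; the potential was trained to reproduce ωB97M-V/def2-TZVPD, and geometries and energies carry a correction from a small network, which learned at that level from related steps but from none that leave copper on the end carbon.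

Geometry now, starting with the hydrogen on the move. Cu3-H3 goes from 1.58 Å at the start to 1.64 Å at the saddle. At the transition state C4-H3 comes to 1.55 Å. On the alkene side, at the start Cu3-C4 is 2.03 Å, at the saddle point 2.05 Å. C4-C1 runs from 1.38 Å at the start to 1.44 Å in the transition state. No bond lengths are given for the end, as too few were checked.

The scale is gas-phase electronic energy, from the starting form.

From there the path makes a climb of 15.2 kcal/mol to the saddle point.

One starting conformer underlies the barrier.

Past the saddle point, the end lies 21.6 kcal/mol below the start. Read in reverse, the same profile holds a barrier that comes to 36.8 kcal/mol for the way back. One last thing to keep in mind when using these energies: the electronic energies contain no zero-point energy, and a hydrogen moves in this step.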